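The question is which bonds change in this step and how its computed barrier stands among those of its class. As drawn in `CO/[C:6](=[N:9]\C)[N-:2][N+:3]#[C:5]C1OCCO1>>CO[c:6]1[n:9](C)[c:5](C2OCCO2)[n:3][n:2]1`, C6 carries a methoxy group, N9 a methyl group and C5 a dioxolanyl group, attached through the ring carbon between the two oxygens. As drawn, from left to right, this step is a ring closure of an N-imidoyl nitrile imine to a 4H-1,2,4-triazole. In the reactant, an open chain runs from N9 through C6, N2 and N3 to C5. C6 and N9 share a double bond. N2 is singly bonded to C6 and to N3 and carries the formal negative charge, while N3 carries the formal positive charge and is triply bonded to C5. The one bond that forms is C5-N9, between the two ends of that chain, and it closes the ring of C5, N3, N2, C6 and N9. In the product, that ring is drawn aromatic and both formal charges are gone. There, C5-N3, C6-N9 and N2-C6 are all aromatic ring bonds. N9 is bonded to three carbons: C6, C5 and the carbon of its methyl group. A solvent model enters by single points alone, on the geometries optimised in the gas phase; the barriers told here are electronic energies, all at B3LYP-D3(BJ)/def2-SVP; as its zero a barrier has the reactant at its lowest located minimum. This step's barrier is 7.5 kcal/mol in the gas phase and 6.3 kcal/mol in a conductor-like polarizable continuum model of acetonitrile: a change of -1.2 kcal/mol. With 65 steps of this class counted, the shift of the barrier has +0.9 kcal/mol as its median and +0.1 kcal/mol to +1.4 kcal/mol as the span of eight in ten; this step is one of the counted; it lies below that span. As for a further step of this class, the estimate of the barrier in the conductor-like model of acetonitrile is the value in the gas phase plus 0.9 kcal/mol, the margin being 0.8 kcal/mol (so far does the span reach from its median); the margin tells how well the one medium's barrier can stand in for the other's, nothing on the continuum model's accuracy; with 0.8 kcal/mol of margin on 0.9 kcal/mol, eight cases of ten share the sign of the shift, while its size runs from +0.1 kcal/mol to +1.4 kcal/mol: which way is settled, how far is not. This step's barrier by the rule is 7.5 kcal/mol plus 0.9 kcal/mol, which is 8.4 kcal/mol; the calculation in the conductor-like model of acetonitrile gives 6.3 kcal/mol, so that 2.1 kcal/mol lies between the two, outside the margin; had nothing been added, only 1.2 kcal/mol would lie between the two: this step is served better without the rule.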